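How far along its path does the saddle point of this step lie, and does the step go with its class?

Begin at the reactant end of the path, before any bond has started to change. The step as drawn, with its reacting atoms labelled, is this: `CCO[C-:8]([CH:4]=[CH2:5])[N+:2]#[C:6]C>>CCO[C:8]1=[CH:4][CH2:5][C:6](C)=[N:2]1`. As drawn, from left to right, this step is a 1,5-electrocyclisation of a C-vinyl nitrile ylide.

Read the reactant atom by atom. It is an open chain with formal charges on two neighbouring atoms. C8 bears the negative charge and N2 bears the positive charge, and a single bond joins them as drawn. C8 carries the ethoxy group through its oxygen, and it also carries the vinyl group, which is made of C4 and C5. C4 has one hydrogen. C5 is the methylene end of the vinyl group, with two hydrogens and no other group on it. On its other side, N2 is triply bonded to C6, and C6 carries a methyl group. Follow the chain from one end to the other and you pass C5, C4, C8, N2 and C6, in that order.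

Now look at the other side of the arrow. The product is a five-membered ring with one nitrogen in it, and it has no formal charges. The two ends of the chain have met: C6-C5 forms, and it is the one new bond of the step. No bond breaks as drawn. C8-C4 rises to a double bond. C4-C5 drops to a single bond. C8-N2 is drawn as a single bond on both sides of the arrow.

The groups stay where they were. The ethoxy group is still on C8, which now stands in the ring between C4 and N2. The methyl group is still on C6, which is now doubly bonded to N2. C5 keeps its two hydrogens and now stands between C4 and C6, and C4 keeps its one hydrogen. At the new bond, then, C6 brings the methyl group and C5 brings hydrogens alone, while the ethoxy group stands on C8, next to C4 and N2.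

Counted from the minimum at the reactant end of the path, the energies are electronic, at B3LYP-D3(BJ)/def2-SVP in the gas phase; how far a bond has come is measured by the share made of its change in Wiberg bond order from end to end of the path. The step has a barrier of 9.2 kcal/mol and a reaction energy of -46.3 kcal/mol. The saddle point in numbers: C6-C5 2.48 Å (bond order 0.30). The 66 steps of its class, computed alike, have a median of 25% for how far the forming bond has come at the saddle point, and eight of ten lie between 24% and 25%; here it is 24%: this step lies at the lower edge of that span, within a point of its end. Halved at the median of their reaction energies, -42.9 kcal/mol, these steps show a median of 24% at the saddle points of the more downhill half and of 25% in the other half: within a point of each other: in this class the two halves do not part; this step is of the more downhill half. Its class beside two others computed alike, in the order of their median reaction energies; each gives that median and the median of how far the bonds have come at the saddle points: this step's own class, 66 steps: -42.9 kcal/mol, 25%; 126 steps of the kind a Chapman rearrangement: -18.7 kcal/mol, 46%; 494 steps of the kind a retro-hetero-Diels-Alder loss of carbon dioxide from a 3,6-dihydro-2-pyranone to a diene: -0.4 kcal/mol, 53%. Within one point of the median of this step's class: there lie eight of ten or more of its steps, and so much a next step of the class has to allow for. B3LYP-D3(BJ)/def2-SVP puts this step's reaction energy too high: on the same geometries ωB97M-V/def2-TZVP gives -53.4 kcal/mol. At ωB97M-V/def2-TZVP the median reaction energy for this step's class would be about -51 kcal/mol in place of -42.9 kcal/mol.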